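`O=[N+]([O-])c1ccc([C:6]#[N+:2][CH2-:3])cc1.c1cc([C:5]#[CH:8])co1>>O=[N+]([O-])c1ccc([C:6]2=[N:2][CH2:3][CH:8]=[C:5]2c2ccoc2)cc1`

`[CH:6]#[N+:2][CH2-:3].c1cc([C:5]#[CH:8])co1>>c1cc([C:5]2=[CH:8][CH2:3][N:2]=[CH:6]2)co1`

The two reactions drawn here belong to one class: read from left to right, each is a 1,3-dipolar cycloaddition of a nitrile ylide to an alkyne.

The single change between the two drawings stands on C6: the 4-nitrophenyl member carries a 4-nitrophenyl group there, and the hydrogen member carries a hydrogen atom. Within the 4-nitrophenyl group, the nitro group occupies the ring carbon opposite the one attached to C6. Each nitrile ylide is a chain of three reacting atoms: C6 is triply bonded to N2, N2 bears a formal positive charge, and C3, a methylene end, bears a formal negative charge. The alkyne partner is one and the same molecule in both members. It is a furan ring that carries the terminal alkyne C5-C8 at a ring carbon not bonded to the oxygen, with C5 attached to the furan and a hydrogen atom on C8. Two bonds form in both members: C6-C5 and C3-C8, which join the ends of the ylide to the ends of the alkyne. No bond is drawn as breaking. C5-C8, a triple bond in the alkyne, is a double bond in the product, and so is C6-N2, a triple bond in the ylide. The varied group sits directly on C6, an atom that gains a bond. Each product holds a five-membered ring with one nitrogen atom and two double bonds. In ring order its atoms are C6, N2, C3, C8 and C5, and the furan ring stands on C5. C6 keeps the 4-nitrophenyl group in the product of the 4-nitrophenyl member and the hydrogen atom in the product of the hydrogen member.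

The barriers are told in electronic energy, all of them at B3LYP-D3(BJ)/def2-SVP; the zero of both barriers is the separated molecules; no structure is optimised anew in the solvent model: the geometries are the gas-phase ones; gaps of 1.0 kcal/mol or less are left uncalled.

In the gas phase the calculation gives 3.2 kcal/mol for the 4-nitrophenyl member and 7.4 kcal/mol for the hydrogen member: the two lie 4.2 kcal/mol apart, and the 4-nitrophenyl member has the lower barrier.

In a conductor-like polarizable continuum model of toluene the barrier is 4.0 kcal/mol for the 4-nitrophenyl member and 8.4 kcal/mol for the hydrogen member; the 4-nitrophenyl member's is the lower by 4.4 kcal/mol.

The 4-nitrophenyl member's barrier moves by +0.8 kcal/mol from the gas phase to the conductor-like model of toluene, the hydrogen member's by +1.0 kcal/mol; taken as the hydrogen member's barrier less the 4-nitrophenyl member's, the gap is +4.2 kcal/mol in the gas phase and +4.4 kcal/mol in the conductor-like model of toluene, a move of 0.2 kcal/mol.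

With 136 pairs of 153 reactions of this class counted, the sizes of the moves have these medians: 1.0 kcal/mol for a barrier, 0.3 kcal/mol for a gap; for eight of ten gaps the move is 0.5 kcal/mol or less; counted over the 99 pairs whose gap is called in the gas phase: the same order in the conductor-like model of toluene in 94, the other order in none, too close to call in 5; this pair is one of those counted.

Should a further pair of this class come up, the gap in the conductor-like model of toluene is estimated as the gap in the gas phase, plus or minus 0.5 kcal/mol in eight cases of ten; a barrier by itself moves by 1.0 kcal/mol in the median, at least twice as far as a gap (0.3 kcal/mol); these numbers are on the change of medium alone, not on how true the continuum model is.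

The gap of this pair moves by 0.2 kcal/mol, which lies within the 0.5 kcal/mol of eight in ten; the 4-nitrophenyl member has the lower barrier in the gas phase and in the conductor-like model of toluene alike: the order holds.

How often such an estimate holds was counted on some computed cases of the class; for further cases it may hold less often.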